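The 3-methoxyphenyl member: `COc1cccc(/[N:4]=[CH:5]/[O:2][c:3]2ccccc2)c1>>COc1cccc([N:4]([CH:5]=[O:2])[c:3]2ccccc2)c1`

The 4-cyanophenyl member: `N#Cc1ccc(/[N:4]=[CH:5]/[O:2][c:3]2ccccc2)cc1>>N#Cc1ccc([N:4]([CH:5]=[O:2])[c:3]2ccccc2)cc1`

One class holds both reactions shown: taken from left to right as drawn, either one is a Chapman rearrangement.

The one thing that differs between the two drawings is the aryl group on N4: 3-methoxyphenyl in the 3-methoxyphenyl member, 4-cyanophenyl in the 4-cyanophenyl member. On the left-hand side of each reaction stands a single molecule, an imidate: N4 is double-bonded to C5, C5 carries one hydrogen and O2, and O2 is bonded to C3, a carbon of a phenyl ring. On the right-hand side stands a single molecule as well, a formamide: N4 is bonded to three carbons, namely the ring carbon of the aryl group, C3 and C5, and C5 is double-bonded to O2. The bookkeeping is the same for both reactions. The right-hand side has a new bond, C3-N4, and C3-O2 is lost. O2-C5 rises to a double bond, and C5-N4 drops to a single bond. The changed group sits directly on N4, an atom whose bonds change, on both sides of each reaction. The substituent that tells the two groups apart stands further off, on the ring of that group: the methoxy group at ring position three, the cyano group at ring position four, counted from the ring carbon bonded to N4.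

Neither the kind of energy nor the medium changes: each number is an electronic reaction energy in the gas phase; reactants and products keep the structures optimised at B3LYP-D3(BJ)/def2-SVP, at whichever level their energy is computed; a difference of 1.0 kcal/mol or less is too close to call; above that, the lower reaction energy is the more negative or less positive one; both reaction energies are defined alike: the difference between the reactant and the product, each at its lowest located minimum, with the left-hand side subtracted.

At B3LYP-D3(BJ)/def2-SVP, -18.2 kcal/mol is computed as the reaction energy of the 3-methoxyphenyl member, -17.6 kcal/mol as that of the 4-cyanophenyl member, 0.6 kcal/mol from each other: no lower member is named.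

For the reaction energy at ωB97M-V/def2-TZVP the calculation returns -17.8 kcal/mol for the 3-methoxyphenyl member and -16.0 kcal/mol for the 4-cyanophenyl member, so that the 3-methoxyphenyl member lies 1.8 kcal/mol lower.

The difference, the 4-cyanophenyl member's reaction energy less the 3-methoxyphenyl member's, is itself a reaction energy: that of a formal exchange, the 4-cyanophenyl member's reaction run forwards and the 3-methoxyphenyl member's run backwards.

Putting ωB97M-V/def2-TZVP in place of B3LYP-D3(BJ)/def2-SVP shifts the 3-methoxyphenyl member's reaction energy by +0.4 kcal/mol and the 4-cyanophenyl member's by +1.6 kcal/mol; the difference reads +0.6 kcal/mol at B3LYP-D3(BJ)/def2-SVP and +1.8 kcal/mol at ωB97M-V/def2-TZVP and so changes by 1.2 kcal/mol.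

For 178 counted pairs from 132 reactions of the class, the median shift of a reaction energy is 1.3 kcal/mol in size, the median change of a difference 0.5 kcal/mol; eight in ten differences change by 0.9 kcal/mol or less; a lower member can be named at B3LYP-D3(BJ)/def2-SVP in 67 pairs: at ωB97M-V/def2-TZVP the same member is lower in 48, the other in none, and the call is too close in 19; this pair was itself counted for the class.

Given a further pair from this class, the difference at ωB97M-V/def2-TZVP can be put equal to the one at B3LYP-D3(BJ)/def2-SVP, a rule that is off by 0.9 kcal/mol or less eight times out of ten; the lower member stays the lower in 48 of 67 pairs that can be ranked; one reaction energy alone shifts by 1.3 kcal/mol in the median, at least double the 0.5 kcal/mol of a difference; the accuracy of either level is not what these counts test.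

This pair: a change of 1.2 kcal/mol in the difference, outside the 0.9 kcal/mol that covers eight pairs in ten; and a ranking is possible at ωB97M-V/def2-TZVP (the 3-methoxyphenyl member lower) but not at B3LYP-D3(BJ)/def2-SVP.

How often such an estimate holds was counted on some computed cases of the class; for further cases it may hold less often.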